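Student: If `CC[c:6]1[cH:4][cH:2][cH:5]o1` meets `C=CC(N)=O`, which way of joining the two has the lowest barrier?

Tutor: Which alkene carbon bonds to C6, the ring carbon that carries the ethyl group? Let us begin with the drawings. In `CC[c:6]1o[cH:5][cH:2][cH:4]1`, C6 and C5 are the two ring carbons attached to oxygen. In `NC(=O)[CH:7]=[CH2:3]`, C7 carries the amide group and C3 is the methylene end. Two bonds form whichever way the molecules meet, and the reacting atoms form a ring of six atoms. In every path C4-C2 rises to a double bond, while C6-C4, C2-C5 and the alkene bond C7-C3 each drop to a single bond.

The paths differ in the pairing of the ends. The ortho paths form C6-C7 and C5-C3, and the endo ortho reaction is `CC[c:6]1o[cH:5][cH:2][cH:4]1.NC(=O)[CH:7]=[CH2:3]>>CC[C@:6]12O[C@H:5]([CH:2]=[CH:4]1)[CH2:3][C@@H:7]2C(N)=O`. The meta paths form C6-C3 and C5-C7, and the exo meta reaction is `CC[c:6]1o[cH:5][cH:2][cH:4]1.NC(=O)[CH:7]=[CH2:3]>>CC[C@:6]12O[C@H:5]([CH:2]=[CH:4]1)[C@@H:7](C(N)=O)[CH2:3]2`. Each pairing comes with an exo and an endo path, and that gives four paths, all with the amide carbonyl group s-cis to the alkene bond C7-C3 at the transition state.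

A note on terms: by bond order is meant the Wiberg bond order in the IAO basis, by charge the IAO charge, at B3LYP-D3(BJ)/def2-SVP. Three questions now stand open. How far has each new bond come at its transition state? How high is each barrier? And does the reaction energy go along with it?

Which of the two new bonds has come further on the ortho side? The calculation finds C6-C7 at 2.33 Å and C5-C3 at 1.95 Å at the transition state of the endo ortho path, and at the transition state of the endo ortho path, C6-C7 is less advanced than C5-C3. Beside it stands C6-C7 at 2.41 Å and C5-C3 at 1.92 Å at the transition state of the exo ortho path, and at the transition state of the exo ortho path, C6-C7 is less advanced than C5-C3.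

And on the meta side, where C6 meets C3? In the optimised structures, C5-C7 at the transition state of the exo meta path, 2.26 Å, is longer than C6-C3, 1.99 Å. Likewise, C5-C7 at the transition state of the endo meta path, 2.28 Å, is longer than C6-C3, 1.98 Å. Where on the path do these saddle points stand? The transition state is central in all four paths.

Heights come next, and energies are given in electronic energy at ωB97M-V/def2-TZVP//B3LYP-D3(BJ)/def2-SVP in the gas phase, unless something else is named, and a barrier is counted from the separated molecules. Starting from the ortho pairing, the calculation gives a 16.5 kcal/mol barrier in electronic energy above the separated molecules at ωB97M-V/def2-TZVP//B3LYP-D3(BJ)/def2-SVP in the gas phase on the endo ortho path. Next comes an 18.0 kcal/mol barrier in electronic energy above the separated molecules at ωB97M-V/def2-TZVP//B3LYP-D3(BJ)/def2-SVP in the gas phase on the exo ortho path. The meta pairing brings an 18.8 kcal/mol barrier in electronic energy above the separated molecules at ωB97M-V/def2-TZVP//B3LYP-D3(BJ)/def2-SVP in the gas phase on the exo meta path. Beside it stands a 17.5 kcal/mol barrier in electronic energy above the separated molecules at ωB97M-V/def2-TZVP//B3LYP-D3(BJ)/def2-SVP in the gas phase on the endo meta path.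

Put the two endo paths side by side: the barrier in electronic energy above the separated molecules at ωB97M-V/def2-TZVP//B3LYP-D3(BJ)/def2-SVP in the gas phase of the endo meta path and that of the endo ortho path lie 0.9 kcal/mol apart, which counts as about the same. As for the pair of them, the endo ortho path and the endo meta path lie too close to name a winner.

What do the names endo and exo do within each pairing? Within the ortho pairing, the barrier in electronic energy above the separated molecules at ωB97M-V/def2-TZVP//B3LYP-D3(BJ)/def2-SVP in the gas phase on the exo ortho path, 18.0 kcal/mol, is higher than that on the endo ortho path, 16.5 kcal/mol. Within the meta pairing, the barrier in electronic energy above the separated molecules at ωB97M-V/def2-TZVP//B3LYP-D3(BJ)/def2-SVP in the gas phase on the exo meta path, 18.8 kcal/mol, is higher than that on the endo meta path, 17.5 kcal/mol. And the two exo paths? The barrier in electronic energy above the separated molecules at ωB97M-V/def2-TZVP//B3LYP-D3(BJ)/def2-SVP in the gas phase on the exo ortho path, 18.0 kcal/mol, and that on the exo meta path, 18.8 kcal/mol, are about the same.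

Each path ends in its own product, such as `CC[C@]12C=C[C@H](C[C@@H]1C(N)=O)O2` on the endo ortho path. Now the reaction energies. In rising order of the reaction energy in electronic energy between the separate, relaxed molecules of the two sides at ωB97M-V/def2-TZVP//B3LYP-D3(BJ)/def2-SVP in the gas phase: the exo ortho path, -16.9 kcal/mol, and the exo meta path, -16.7 kcal/mol, about the same; the endo ortho path, -15.0 kcal/mol, and the endo meta path, -14.7 kcal/mol, about the same. Does the reaction energy go along with the barrier here?

Among the four paths, in every pair that differs in both, the lower barrier in electronic energy above the separated molecules at ωB97M-V/def2-TZVP//B3LYP-D3(BJ)/def2-SVP in the gas phase goes with the higher reaction energy between the separate, relaxed molecules of the two sides.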